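Begin with what the drawing itself can vouch for. The reaction is `C/[CH:3]=[CH:7]/[CH2:5][O:1]/[CH:2]=[CH:9]/c1cccc(F)c1>>C[C@@H:3]([CH:7]=[CH2:5])[C@@H:9](c1cccc(F)c1)[CH:2]=[O:1]`. C3 carries a methyl group and is double-bonded to C7. C7 is joined to the methylene carbon C5, and C5 is bonded to the ether oxygen O1. On the other side of that oxygen stands C2, double-bonded to C9, and C9 carries a phenyl ring with fluorine in the meta position. Reading across the arrow, C9-C3 forms and O1-C5 breaks. C2-O1 rises to a double bond and C5-C7 rises to a double bond, while C9-C2 drops to a single bond and C7-C3 drops to a single bond. In the product C2 is an aldehyde carbon, and C3 and C9 are both drawn as stereocentres.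

As drawn, from left to right, this step is a Claisen-type [3,3]-sigmatropic rearrangement of an allyl vinyl or allyl aryl ether, sulfide or amine.

The drawing leaves two things open. How high is the saddle point between these structures, and how far does that height depend on the level chosen? Before any number is trusted, the origin of the geometries has to be known. The saddle point and the minima on both sides were optimised at B3LYP-D3(BJ)/def2-SVP, and every other level here is a single point on those geometries. At that saddle point the reacting atoms form a ring of six atoms, a chair.

Unless the sentence names something else, read every energy as electronic energy at B3LYP-D3(BJ)/def2-SVP in the gas phase and every barrier as measured from the reactant at its lowest located minimum.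

What does the geometry's own level say? The calculation arrives at a 24.7 kcal/mol barrier at B3LYP-D3(BJ)/def2-SVP in the gas phase, in electronic energy, above the reactant at its lowest located minimum. Between the two end points stands a -10.0 kcal/mol reaction energy at B3LYP-D3(BJ)/def2-SVP in the gas phase, in electronic energy, between the reactant and the product, each at its lowest located minimum.

Now hold the functional and exchange the basis set: what has to be written down then? That single point returns a 22.5 kcal/mol barrier at B3LYP-D3(BJ)/def2-TZVP//B3LYP-D3(BJ)/def2-SVP in the gas phase, in electronic energy, above the reactant at its lowest located minimum. Alongside it stands a -10.2 kcal/mol reaction energy at B3LYP-D3(BJ)/def2-TZVP//B3LYP-D3(BJ)/def2-SVP in the gas phase, in electronic energy, between the reactant and the product, each at its lowest located minimum. Set against B3LYP-D3(BJ)/def2-SVP, B3LYP-D3(BJ)/def2-TZVP//B3LYP-D3(BJ)/def2-SVP lowers the barrier, counted from the reactant at its lowest located minimum, by 2.2 kcal/mol; both barriers are in electronic energy in the gas phase.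

Keeping that basis set, what does another functional give? The next single point yields a 26.5 kcal/mol barrier at PBE0-D3(BJ)/def2-TZVP//B3LYP-D3(BJ)/def2-SVP in the gas phase, in electronic energy, above the reactant at its lowest located minimum. The two end points show a -10.5 kcal/mol reaction energy at PBE0-D3(BJ)/def2-TZVP//B3LYP-D3(BJ)/def2-SVP in the gas phase, in electronic energy, between the reactant and the product, each at its lowest located minimum. Set against B3LYP-D3(BJ)/def2-SVP, PBE0-D3(BJ)/def2-TZVP//B3LYP-D3(BJ)/def2-SVP raises the barrier, counted from the reactant at its lowest located minimum, by 1.8 kcal/mol; both barriers are in electronic energy in the gas phase.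

And a third functional on that basis set? Here the computed value is a 30.2 kcal/mol barrier at ωB97X-D/def2-TZVP//B3LYP-D3(BJ)/def2-SVP in the gas phase, in electronic energy, above the reactant at its lowest located minimum. For the end points there is a -12.8 kcal/mol reaction energy at ωB97X-D/def2-TZVP//B3LYP-D3(BJ)/def2-SVP in the gas phase, in electronic energy, between the reactant and the product, each at its lowest located minimum. Set against B3LYP-D3(BJ)/def2-SVP, ωB97X-D/def2-TZVP//B3LYP-D3(BJ)/def2-SVP raises the barrier, counted from the reactant at its lowest located minimum, by 5.5 kcal/mol; both barriers are in electronic energy in the gas phase.

One level remains, with a functional and a basis set of its own: what does it return? The calculation now brings a 30.1 kcal/mol barrier at M06-2X/6-311+G(d,p)//B3LYP-D3(BJ)/def2-SVP in the gas phase, in electronic energy, above the reactant at its lowest located minimum. Its end points are separated by a -12.5 kcal/mol reaction energy at M06-2X/6-311+G(d,p)//B3LYP-D3(BJ)/def2-SVP in the gas phase, in electronic energy, between the reactant and the product, each at its lowest located minimum. Set against B3LYP-D3(BJ)/def2-SVP, M06-2X/6-311+G(d,p)//B3LYP-D3(BJ)/def2-SVP raises the barrier, counted from the reactant at its lowest located minimum, by 5.4 kcal/mol; both barriers are in electronic energy in the gas phase.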